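`O=[C:4]([CH:8]=[N+:1]=[N-:3])[CH2:6]Cc1ccccc1Cl`

C4 is a carbonyl carbon with two carbon neighbours: C8, the diazo carbon, and C6, a methylene carbon. C8 bears one hydrogen and is double-bonded to N1, the positively charged nitrogen of the diazo group, and N3 at the end of that group holds the negative charge. C6 carries a further methylene group, which is attached to a benzene ring with a chlorine ortho to the chain. The reaction as drawn: `O=[C:4]([CH:8]=[N+:1]=[N-:3])[CH2:6]Cc1ccccc1Cl>>[N:3]#[N:1].O=[C:4]=[CH:8][CH2:6]Cc1ccccc1Cl`. The step drawn here, read from left to right, is a Wolff rearrangement. On the left stands one diazo ketone; on the right stand a nitrogen molecule and a ketene. C8-N1 breaks, and N1 and N3 leave as the nitrogen molecule, drawn with a triple bond between them where the diazo group has a double bond. C6-C4 breaks and C6-C8 forms: C6 passes from C4 to C8. C4-C8 rises to a double bond. In the ketene, C4 has the oxygen and C8 as its two neighbours, and C8 bears one hydrogen and C6. The zero of every barrier is the reactant at its lowest located minimum; the structures are the gas-phase ones throughout, and a solvent model is laid on them in single-point calculations; barriers are told in electronic energy, at B3LYP-D3(BJ)/def2-SVP. The barrier of this step is 44.1 kcal/mol in a conductor-like polarizable continuum model of acetonitrile, 44.7 kcal/mol in the SMD (solvation model based on density) continuum model of acetonitrile; that makes a shift of +0.6 kcal/mol. Across the 110 steps counted in this class, the shift of the barrier has +0.6 kcal/mol as its median and +0.3 kcal/mol to +0.8 kcal/mol as the span of eight in ten; this step belongs to those counted and lies within that span. As for a further step of this class, to get the barrier in the SMD model of acetonitrile, add 0.6 kcal/mol to the one in the conductor-like model of acetonitrile; the margin that goes with the estimate is 0.3 kcal/mol, the farthest that the span runs from its median; no error of a continuum model is in that margin, only the spread of the shift. For the step at hand, 44.1 kcal/mol plus 0.6 kcal/mol gives 44.7 kcal/mol, the very value computed in the SMD model of acetonitrile, to the tenth; the barrier in the conductor-like model of acetonitrile, left as it is, lies 0.6 kcal/mol from the value computed in the SMD model of acetonitrile. On the same geometries the more reliable ωB97M-V/def2-TZVP puts this step's gas-phase barrier 10.4 kcal/mol lower than B3LYP-D3(BJ)/def2-SVP does.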